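A: Look at the reactant, `[CH:1](=[CH2:6])CN(c1[c:8]c(OC)cc(c1C)C)C(C1=CNC(=O)C[C@H]1c1ccc(F)cc1)=O`. C8 is the ring carbon with the open valence, flanked by the carbon bearing the methoxy group and the carbon bearing the amide nitrogen. That nitrogen also carries the allyl group, with C1 as its inner alkene carbon and C6 as its terminal methylene carbon.

B: And the other side?

A: The product is `c1(c(c2[c:8]([CH2:6][CH:1]CN2C(C2=CNC(=O)C[C@H]2c2ccc(cc2)F)=O)c(c1)OC)C)C`. C6-C8 forms and C6-C1 falls to a single bond. The open valence sits on C1 in the product.

A: The reaction is a six-membered ring closure by an aryl radical onto an allyl group.

B: What would one expect from these structures?

A: The forecaster reasoned that a strong new sigma bond would make the transition state early. It expected a reactive aryl radical to add easily at an unsubstituted terminal carbon. The forecaster argued that the tether and the twisted amide would add a cost, since the allyl arm would have to rotate to reach the radical orbital. Freezing the allyl rotors should cost some free energy as well. The forecaster expected the tether to pull C6 and C8 slightly closer than in an intermolecular addition.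

B: How far apart are those two atoms at the saddle point?

A: The computed structure has C6-C8 of length 2.32 Å in the transition structure, and the product has C6-C8 at 1.51 Å at the product end of the path.

B: And the alkene bond?

A: The calculation gives C6-C1 measuring 1.32 Å at the start of the path, a C6-C1 distance of 1.35 Å in the transition structure and a C6-C1 distance of 1.50 Å at the product end of the path.

A: The blind forecast of 2.30 Å for C6-C8 at the saddle point is 0.02 Å shorter than the calculated value.

B: How high does the barrier lie?

A: For the energies, barriers start from the minimum on the reactant side, as gas-phase free energy (298 K and 1 atm, low modes after Grimme). A neural network potential named OrbMol v2 supplied energies and coordinates. This step has a barrier that comes to 6.1 kcal/mol. The blind forecast of 8.0 kcal/mol for the barrier lies 1.9 kcal/mol over the calculated value. The barrier belongs to one starting conformer.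

B: And the overall balance?

A: For the whole step, the computation finds a reaction energy that comes to -37.0 kcal/mol between the path's two minima. The potential imitates ωB97M-V with def2-TZVPD.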